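Which groups sit on or next to the reacting atoms? The reaction as drawn is `CC(=O)OC[C@:9]1([N:5](C)C)[N:6]=[N:7]1>>CC(=O)OC[C:9][N:5](C)C.[N:6]#[N:7]`. The step drawn here, read from left to right, is a loss of dinitrogen from a diazirine to a carbene.

What does the reactant carry? In `CC(=O)OC[C@:9]1([N:5](C)C)[N:6]=[N:7]1` the carbon C9 has four neighbours and holds no hydrogen: N5, N6, N7 and a methylene carbon. C9, N6 and N7 make up a ring of three atoms, with a double bond between N6 and N7. Neither of these two nitrogens bears a substituent outside the ring. N5 is the nitrogen of a dimethylamino group, with two methyl groups on it. The methylene carbon next to C9 bears the oxygen of an acetoxy group, so the ester stands one carbon away from the ring. No atom in the molecule carries a formal charge.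

Which bonds change as drawn? C9-N6 breaks and C9-N7 breaks, which opens the ring at both of its bonds to carbon. N6-N7 is drawn as a double bond in the ring and as a triple bond in the product `[N:6]#[N:7]`. C9-N5 is drawn as a single bond on both sides of the arrow. The methyl groups and the acetoxy group stand outside the list of bonds that change.

What is new on the right-hand side? One molecule has become two. In the open chain `CC(=O)OC[C:9][N:5](C)C`, C9 bears just two substituents, N5 and the methylene carbon, and N6 and N7 now stand apart from it as a molecule of their own.

On geometries from B3LYP-D3(BJ)/def2-SVP throughout: electronic energies in the gas phase, with barriers from the reactant at its lowest located minimum. From B3LYP-D3(BJ)/def2-SVP to ωB97M-V/def2-TZVP this step's barrier goes from 15.3 kcal/mol to 18.3 kcal/mol: by +3.0 kcal/mol. That move has a median of +1.3 kcal/mol in its class (56 steps computed alike) and runs from -0.2 kcal/mol to +2.7 kcal/mol in eight of ten: this step lies over the upper end of that span. In eight of ten or more of these steps the class's median, added to the barrier at B3LYP-D3(BJ)/def2-SVP, gave the barrier at ωB97M-V/def2-TZVP to within 1.5 kcal/mol: on a next step of the class computed alike allow for that much. This step's own sum, 16.6 kcal/mol, misses its barrier at ωB97M-V/def2-TZVP by 1.7 kcal/mol: more than the allowance; taken as it is, the barrier at B3LYP-D3(BJ)/def2-SVP misses that at ωB97M-V/def2-TZVP by 3.0 kcal/mol; this step is itself among the 56 steps counted.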